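In `COC(=O)c1ccc([CH2:6][C:3][Cl:5])cc1>>COC(=O)c1ccc(/[CH:6]=[CH:3]\[Cl:5])cc1`, H6-C3 has to be made and H6-C6 has to be broken. The step drawn here, read from left to right, is a 1,2-shift of hydrogen in a singlet carbene.

Reading the left-hand structure as I would read any substrate, I see a methyl ester of a benzoic acid with a short side chain. The benzene ring carries two groups, opposite each other across the ring. One is the ester group, a carbonyl carbon bearing a methoxy oxygen. The other is a chain of two carbons, and that chain is the part of the molecule to watch. C6 is the benzylic carbon: it is joined to a ring carbon and to C3, and it carries two hydrogens, H6 and a second one. C3 is the carbene carbon. It has two neighbours, C6 and Cl5, and it carries no hydrogen at all. Neither structure shows a formal charge, and reactant and product hold exactly the same atoms.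

There is no second partner here, and nothing is added or lost; one molecule simply rearranges its own side chain. H6 is the atom that changes its neighbour, and the second hydrogen stays on C6. C6-C3, drawn single on the left, rises to a double bond. C3-Cl5 is drawn as a single bond on both sides. The ring and the ester group are drawn the same on both sides too.

What is new in the product is that double bond: C6 now bears the ring and one hydrogen, C3 bears Cl5 and the former H6, and the drawing puts Cl5 and the ring on the same side of the double bond.

In this class one molecule passes through the saddle point; level, geometries and harmonic frequencies: B3LYP-D3(BJ)/def2-SVP, gas phase; both barriers count from the reactant at its lowest located minimum. Added here is the change in zero-point energy, the energy that a molecule's vibrations keep even at absolute zero. In electronic energy 10.2 kcal/mol, with zero-point energy 8.6 kcal/mol: this reaction's correction comes to -1.6 kcal/mol. In the 117 reactions counted for this class the median correction is -2.0 kcal/mol, four in five from -2.6 kcal/mol to -1.6 kcal/mol. For a further reaction of the class: its electronic barrier less 2.0 kcal/mol, margin 0.6 kcal/mol: enough in at least four of five counted reactions. What the median correction gives here, 8.2 kcal/mol, misses the computed 8.6 kcal/mol by 0.4 kcal/mol: inside the margin.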